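In `N#C[C:1]1(C#N)[CH2:8][N:6]1c1ccc(C2CCC2)cc1>>N#C[C-:1](C#N)[N+:6](c1ccc(C2CCC2)cc1)=[CH2:8]` the bond that has to break is C1-C8, which joins the two carbons of a saturated three-membered ring whose third member is the nitrogen N6. No new bond joins atoms that are separate in the reactant. The reactant is a neutral molecule, and each of its ring atoms carries something different. C1 is a quaternary carbon: beyond its two ring bonds it bears two cyano groups, and each of these is attached through its carbon. C8 is a plain methylene group, with two hydrogens and no other substituent. N6 is a tertiary nitrogen, bonded to both ring carbons and, by its third bond, to a benzene ring. That benzene ring carries one further group, a cyclobutyl group, on the carbon para to N6; the cyclobutyl group is a saturated four-membered carbon ring attached through one of its carbons. With the three-membered ring open, C1, N6 and C8 form an open chain with the nitrogen in the middle. N6-C8 rises to a double bond, and C8 becomes a methylene end. The product carries two formal charges on neighbouring atoms and is neutral overall: N6 now bears the positive charge and C1 the negative charge.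

49 reactions that we have computed ourselves make up a card (the numbers of one class's reactions, counted together) of this reaction's class: each is, as drawn, a ring opening of an aziridine to an azomethine ylide; these reactions all start from an aziridine-2,2-dicarbonitrile with an aryl or hetaryl group on nitrogen. The level is ωB97M-V/def2-TZVP//B3LYP-D3(BJ)/def2-SVP in the gas phase, the energies are electronic, and a barrier counts from the minimum at the reactant end of the path. The card's median barrier is 32.6 kcal/mol, and eight of ten of its barriers lie between 32.1 kcal/mol and 33.5 kcal/mol. Tried on its own members, each left out in turn, the median of the others misses the calculated barrier by 0.6 kcal/mol on the mean; 98% of these estimates lie within two kcal/mol. For this reaction the estimate, the median of the other members, is 32.6 kcal/mol. This reaction's calculated barrier is 32.1 kcal/mol. Against the card's middle eight tenths this barrier lies at the span's lower edge, within 0.1 kcal/mol of that end. 0.5 kcal/mol too high: so the estimate came out, a miss about as large as the card's mean error of 0.6 kcal/mol. At the saddle point, in eight of ten of the card's reactions C1-C8 measures between 2.00 Å and 2.02 Å; the card's estimate is 2.01 Å, the calculated length 2.00 Å.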